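The chloro member is drawn as `O=[C:9]=[CH:7]Cl.C1COC(C[CH:1]=[O:2])O1>>O=[C:9]1[C@@H:7](Cl)[C@H:1](CC2OCCO2)[O:2]1`, the fluoro member as `O=[C:9]=[CH:7]F.C1COC(C[CH:1]=[O:2])O1>>O=[C:9]1[C@H:7](F)[C@@H:1](CC2OCCO2)[O:2]1`. The two reactions drawn here belong to one class: read from left to right, each is a [2+2] cycloaddition of a ketene with a carbonyl compound to a beta-lactone.

The single change between the two structures is the halogen on C7 of the ketene: a chlorine atom in the chloro member, a fluorine atom in the fluoro member. C7 also carries one hydrogen and is double-bonded to C9, which is double-bonded to an oxygen atom without a label. The carbonyl compound is the same aldehyde in both reactions: C1 carries one hydrogen, is double-bonded to O2, and is joined through a methylene group to the acetal carbon of a cyclic acetal. That acetal ring has five members, two of them oxygen atoms. In both reactions C7-C1 forms and C9-O2 forms, and no bond is drawn as breaking. C7-C9 drops to a single bond, and C1-O2 drops to a single bond. The changed halogen therefore stands directly on C7, an atom that gains a bond. Each product is a beta-lactone, with a four-membered ring of three carbon atoms and one oxygen atom. In that ring, C9 is the carbonyl carbon, bonded to O2 and C7; C7 keeps the halogen; C1 bears the methylene group and the intact acetal ring.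

The geometries come from B3LYP-D3(BJ)/def2-SVP for both levels; the numbers compared are electronic energies in the gas phase; at 1.0 kcal/mol or less a gap counts as too close to call; both members' barriers are counted from the separated molecules. At B3LYP-D3(BJ)/def2-SVP the calculation gives 9.9 kcal/mol for the chloro member and 4.4 kcal/mol for the fluoro member: the fluoro member has the lower one, by 5.5 kcal/mol. The chloro member's barrier stands at 15.3 kcal/mol and the fluoro member's at 10.0 kcal/mol at ωB97M-V/def2-TZVP; the fluoro member's is the lower by 5.3 kcal/mol. From B3LYP-D3(BJ)/def2-SVP to ωB97M-V/def2-TZVP the chloro member's barrier moves by +5.4 kcal/mol and the fluoro member's by +5.6 kcal/mol; the gap between the two, counted as the fluoro member's barrier less the chloro member's, changes from -5.5 kcal/mol to -5.3 kcal/mol, by 0.2 kcal/mol. With 461 pairs of 357 reactions of this class counted, by size, the median move is 4.7 kcal/mol for a barrier and 0.7 kcal/mol for a gap, and eight gaps of ten move by 1.5 kcal/mol or less; counted over the 338 pairs whose gap is called at B3LYP-D3(BJ)/def2-SVP: the same order at ωB97M-V/def2-TZVP in 306, the other order in 4, too close to call in 28; the count holds this pair too. With a further pair of the class in view, take the gap at B3LYP-D3(BJ)/def2-SVP as the estimate of the gap at ωB97M-V/def2-TZVP, usually to within 1.5 kcal/mol; a barrier by itself moves by 4.7 kcal/mol in the median, at least twice as far as a gap (0.7 kcal/mol); none of these numbers says how accurate either level is. With 0.2 kcal/mol, the move of this pair's gap lies within the 1.5 kcal/mol that eight of ten keep; the order of the two holds, with the fluoro member the lower at B3LYP-D3(BJ)/def2-SVP as at ωB97M-V/def2-TZVP.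

How often such an estimate holds was counted on some computed cases of the class; for further cases it may hold less often.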